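I have this step in front of me: `c1cc(/[CH:5]=[CH:9]\[CH2:3][O:2][C:4]#[N:6])ccn1>>c1cc([C@@H:5]([N:6]=[C:4]=[O:2])[CH:9]=[CH2:3])ccn1`. N6-C5 has to form and O2-C3 has to break. Those are the two bonds I hold on to. Reading both sides, I see the chain change as well: C9-C5 drops to a single bond and C3-C9 rises to a double bond. At the other end, N6-C4 is triple on the left and double on the right, and C4-O2 rises to a double bond. C4 stays bonded to both N6 and O2, so the group arrives on C5 through its nitrogen.

As drawn, from left to right, this step is a [3,3]-sigmatropic rearrangement of an allylic cyanate or thiocyanate to an isocyanate or isothiocyanate.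

In the calculation, the reacting atoms at the saddle point form a ring of six atoms: N6, C4, O2, C3, C9 and C5. The saddle point and the minima on both sides were optimised at B3LYP-D3(BJ)/def2-SVP. Every other level here is a single point on those structures. So I have three questions. How high is the barrier at the level of the geometry? What does the whole step release or cost? How far do these numbers differ from level to level?

Here the level is B3LYP-D3(BJ)/def2-SVP in the gas phase, energies are told in electronic energy and a barrier is measured from the reactant at its lowest located minimum, save where something else is named. I begin with the geometry's own level and write down a barrier that comes to 15.4 kcal/mol in electronic energy above the reactant at its lowest located minimum at B3LYP-D3(BJ)/def2-SVP in the gas phase. For the whole step I note a reaction energy of -27.9 kcal/mol in electronic energy between the reactant and the product, each at its lowest located minimum at B3LYP-D3(BJ)/def2-SVP in the gas phase.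

Now I keep the structures and go through the other levels one at a time. I take ωB97X-D/def2-SVP next. The calculation yields a barrier that comes to 22.5 kcal/mol in electronic energy above the reactant at its lowest located minimum at ωB97X-D/def2-SVP//B3LYP-D3(BJ)/def2-SVP in the gas phase. Beside it I put a reaction energy of -29.2 kcal/mol in electronic energy between the reactant and the product, each at its lowest located minimum at ωB97X-D/def2-SVP//B3LYP-D3(BJ)/def2-SVP in the gas phase. In electronic energy in the gas phase, the change from B3LYP-D3(BJ)/def2-SVP to ωB97X-D/def2-SVP//B3LYP-D3(BJ)/def2-SVP raises the barrier, counted from the reactant at its lowest located minimum, by 7.1 kcal/mol.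

Now I change the basis set alone and take ωB97X-D/def2-TZVP. I note a barrier that comes to 20.5 kcal/mol in electronic energy above the reactant at its lowest located minimum at ωB97X-D/def2-TZVP//B3LYP-D3(BJ)/def2-SVP in the gas phase. The step as a whole comes with a reaction energy of -27.0 kcal/mol in electronic energy between the reactant and the product, each at its lowest located minimum at ωB97X-D/def2-TZVP//B3LYP-D3(BJ)/def2-SVP in the gas phase. In electronic energy in the gas phase, the change from B3LYP-D3(BJ)/def2-SVP to ωB97X-D/def2-TZVP//B3LYP-D3(BJ)/def2-SVP raises the barrier, counted from the reactant at its lowest located minimum, by 5.1 kcal/mol.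

I keep that basis set and turn to ωB97M-V/def2-TZVP. Here I find a barrier that comes to 20.1 kcal/mol in electronic energy above the reactant at its lowest located minimum at ωB97M-V/def2-TZVP//B3LYP-D3(BJ)/def2-SVP in the gas phase. With it goes a reaction energy of -25.4 kcal/mol in electronic energy between the reactant and the product, each at its lowest located minimum at ωB97M-V/def2-TZVP//B3LYP-D3(BJ)/def2-SVP in the gas phase. In electronic energy in the gas phase, the change from B3LYP-D3(BJ)/def2-SVP to ωB97M-V/def2-TZVP//B3LYP-D3(BJ)/def2-SVP raises the barrier, counted from the reactant at its lowest located minimum, by 4.7 kcal/mol.

One level remains, M06-2X/6-311+G(d,p). I record a barrier that comes to 22.3 kcal/mol in electronic energy above the reactant at its lowest located minimum at M06-2X/6-311+G(d,p)//B3LYP-D3(BJ)/def2-SVP in the gas phase. Next to that stands a reaction energy of -23.9 kcal/mol in electronic energy between the reactant and the product, each at its lowest located minimum at M06-2X/6-311+G(d,p)//B3LYP-D3(BJ)/def2-SVP in the gas phase. In electronic energy in the gas phase, the change from B3LYP-D3(BJ)/def2-SVP to M06-2X/6-311+G(d,p)//B3LYP-D3(BJ)/def2-SVP raises the barrier, counted from the reactant at its lowest located minimum, by 6.9 kcal/mol.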